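Start with the bonds to be made and broken, labelled atom by atom, and read them straight off the reaction as drawn: `CC(=O)[N-:9]/[N+:7](C)=[N:2]/C.C[C:4](CC#N)=[CH2:5]>>CC(=O)[N:9]1[N:7](C)[N:2](C)[C@:4](C)(CC#N)[CH2:5]1`. As drawn, from left to right, this step is a 1,3-dipolar cycloaddition of an azimine to an alkene.

Which bonds are new? N2-C4 forms, and N9-C5 forms: two bonds, each joining a nitrogen of the azimine to a carbon of the alkene. Does anything break outright? Nothing does. N2-N7 drops to a single bond, and C4-C5 drops to a single bond.

Now take the partners one at a time. The azimine is `C/[N:2]=[N+:7](\C)[N-:9]C(C)=O`, a chain of three nitrogens: N9, N7 and N2. What does each one carry? N9 bears the formal negative charge and an acetyl group. N7, in the middle, bears the formal positive charge and a methyl group. N2 is joined to N7 by the double bond of the drawing and bears a methyl group of its own. You can see that the two ends of the chain, the atoms that take up the new bonds, differ: one has an acetyl group, the other a methyl group.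

The alkene is `[CH2:5]=[C:4](C)CC#N`, with its double bond between C4 and C5. C5 is a bare methylene end. C4 is the substituted end: it carries a methyl group and a cyanomethyl group, whose methylene links C4 to the cyano group.

Which end meets which? As drawn, N9 with its acetyl group goes to the methylene end C5, and N2 with its methyl group goes to C4, the carbon with two substituents.

What comes out? The product is `CC(=O)[N:9]1[CH2:5][C@@:4](C)(CC#N)[N:2](C)[N:7]1C`, a ring of five atoms: N9, N7, N2, C4 and C5. The formal charges are gone. N9 keeps its acetyl group, and N7 and N2 keep a methyl group each. C4 is now a stereocentre, bonded to N2, C5, a methyl group and the cyanomethyl group. C5 is a ring methylene between C4 and N9.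

At the saddle point the reacting atoms form a ring of five atoms, and the shape is exo. How far along its path does that saddle point lie?

Counted from the complex of the two partners, the energies are electronic, at B3LYP-D3(BJ)/def2-SVP in the gas phase; how far a bond has come is measured by the share made of its change in Wiberg bond order from end to end of the path. 14.5 kcal/mol is the barrier, -29.3 kcal/mol the reaction energy. The saddle point has N2-C4 at 2.25 Å (bond order 0.33) and N9-C5 at 2.06 Å (bond order 0.39). 37%: so far, on the mean, the two forming bonds have come at the saddle point; over 45 steps of the class, computed alike, the median is 39%, and the middle eight tenths run from 35% to 41%: this step lies inside that span. These steps split at their median reaction energy, -26.9 kcal/mol: the more downhill half has its saddle points at a median of 38%, the other half at 40%: in this class the bonds have come less far at the saddle points of the more downhill steps; this step is of the more downhill half. Three classes computed alike, in the order of their median reaction energies, each with that median and with the median of how far the bonds have come at its saddle points: 405 steps of the kind a 1,3-dipolar cycloaddition of a sulfine (a thiocarbonyl oxide) to an alkyne: -57.5 kcal/mol, 30%; this step's own class, 45 steps: -26.9 kcal/mol, 39%; 152 steps of the kind a [1,5]-sigmatropic shift of a silyl group around a cyclopentadiene ring: +1.4 kcal/mol, 51%. Eight of ten or more of the steps of this step's class keep within 4 points of its median; allow for as much on a next step of the class; less far the more downhill that next step is. At the more reliable ωB97M-V/def2-TZVP the median reaction energy for the 1,3-dipolar cycloaddition of a sulfine to an alkyne would be about -50 kcal/mol in place of -57.5 kcal/mol.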